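`COC(=O)[C:6](=[CH2:8])[CH2:2][S:7][C:4]#[N:1]`

The ring in which the bonds change at this transition state holds six atoms, N1, C4, S7, C2, C6 and C8, and the step it belongs to is drawn as `COC(=O)[C:6](=[CH2:8])[CH2:2][S:7][C:4]#[N:1]>>COC(=O)[C:6]([CH2:8][N:1]=[C:4]=[S:7])=[CH2:2]`. Read along the reactant, `[CH2:8]=[C:6]([CH2:2][S:7][C:4]#[N:1])C(=O)OC`, a thiocyanate, the chain of these atoms starts at the nitrogen N1, which is bound to the cyano carbon C4 by a triple bond. C4 is tied through the sulfur S7 to the methylene carbon C2. C2 stands on C6, the carbon that also bears the ester group, and C6 carries the terminal methylene carbon C8 by a double bond. N1 and C8, the two ends of this chain, share no bond in the reactant, and they are the atoms that meet in this step. N1-C8 forms as the new bond, and S7-C2 breaks. One bond forms and one breaks, and four further bonds change their order. C4-S7 rises to a double bond, and so does C2-C6. C6-C8 drops to a single bond. N1-C4, a triple bond in the reactant, is a double bond in the product, `[CH2:2]=[C:6]([CH2:8][N:1]=[C:4]=[S:7])C(=O)OC`, an isothiocyanate. C4 in that product is doubly bound to both N1 and S7, C2 is the new terminal methylene carbon, and the ester group stays on C6. No atom is gained or lost, so product and reactant are isomers: the unit of three atoms entered attached through sulfur and ends attached through nitrogen, on the other end of the allyl frame. How high is the barrier of this shift?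

Each number in a solvent rests on single points at the gas-phase geometries, in electronic energy at B3LYP-D3(BJ)/def2-SVP, and is set against the gas phase; the barrier is counted from the minimum at the reactant end of the path; up to 0.5 kcal/mol counts as about the same. For this rearrangement the calculation finds a barrier of 19.0 kcal/mol in the gas phase. In the conductor-like model acetonitrile raises the barrier by 0.5 kcal/mol and toluene raises it by 0.3 kcal/mol: both count as about the same as in the gas phase. In SMD acetonitrile lowers the barrier by 0.6 kcal/mol and toluene lowers it by 0.7 kcal/mol. Between the conductor-like model and SMD the barrier differs most for acetonitrile: by 1.1 kcal/mol, SMD's being the lower. Charges are IAO charges. The labelled atoms are the six named in the drawn reaction, N1, C4, S7, C2, C6 and C8: N1-C8 forms, S7-C2 breaks, C4-S7 and C2-C6 rise to double bonds, C6-C8 drops to a single bond, and N1-C4 goes from a triple to a double bond. The labelled atoms bear 0.38 e less charge, whatever its sign, at the transition state than at the reactant end of the path. In every 100 steps computed alike whose labelled atoms bear over 0.10 e less charge, signs aside, at the transition state, acetonitrile in the conductor-like model lowers the barrier in 31, raises it in 33 and leaves it about the same in 36: this step belongs to the 36 with about the same barrier; in SMD acetonitrile lowers this step's barrier. This step's gas-phase barrier is better taken from ωB97M-V/def2-TZVP, which on the same geometries gives 26.9 kcal/mol.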